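A: Start from the drawing, `C=[C:5]([C:8](=O)O)[C:2](=O)[C:9](=C)C`. C2 is a ketone carbon that stands between two alkene carbons. On one side is C5, which bears a terminal methylene and the carboxylic acid carbon C8. On the other side is C9, which bears a terminal methylene and a methyl group.

B: And the products?

A: `C=[C:9](C)[C:8](=O)O` and `C=[C:5]=[C:2]=O`. The acid group ends up on C9, so C8-C9 forms and C8-C5 breaks. C2-C9 breaks as well, and that sets the ketone carbon free with C5. In the drawn fragment C2-C5 rises to a double bond.

B: So the acid carbon changes places along the skeleton while the skeleton splits. Which atoms take part at the saddle point?

A: C2, C5, C8 and C9. At the saddle point the reacting atoms form a ring of four atoms.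

B: Where was that structure located?

A: At B3LYP-D3(BJ)/def2-SVP, along with the minima on both sides. The other levels are single points on those geometries.

B: Then my questions are these. How high is the barrier, and by how much does the number differ from one level to another? State your convention before any energy.

A: Here it is: what follows is electronic energy at B3LYP-D3(BJ)/def2-SVP in the gas phase wherever nothing else is named, with each barrier counted from the minimum at the reactant end of the path.

B: Begin with the dispersion term. What does it do to this barrier?

A: In the calculation, at B3LYP-D3(BJ)/def2-SVP, in electronic energy, the D3(BJ) dispersion term lowers the barrier, counted from the minimum at the reactant end of the path, by 1.2 kcal/mol.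

B: And the step to the remaining level?

A: For that step, in electronic energy in the gas phase, the change from B3LYP-D3(BJ)/def2-SVP to ωB97M-V/def2-TZVP//B3LYP-D3(BJ)/def2-SVP raises the barrier, counted from the minimum at the reactant end of the path, by 3.0 kcal/mol.

B: Now the barriers themselves, in the same order of levels.

A: The geometry's own level yields a barrier in electronic energy above the minimum at the reactant end of the path at B3LYP-D3(BJ)/def2-SVP in the gas phase that comes to 84.3 kcal/mol.

B: Next?

A: Next comes a barrier in electronic energy above the minimum at the reactant end of the path at B3LYP/def2-SVP//B3LYP-D3(BJ)/def2-SVP in the gas phase that comes to 85.5 kcal/mol.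

B: And the third level?

A: There the computed value is a barrier in electronic energy above the minimum at the reactant end of the path at ωB97M-V/def2-TZVP//B3LYP-D3(BJ)/def2-SVP in the gas phase that comes to 87.2 kcal/mol.

B: What of the energy of the two fragments against the starting ketone?

A: The reaction energies come in the same order, and the list opens with a 34.4 kcal/mol reaction energy in electronic energy between the minima at the two ends of the path at B3LYP-D3(BJ)/def2-SVP in the gas phase.

B: Go on.

A: Then comes a 33.3 kcal/mol reaction energy in electronic energy between the minima at the two ends of the path at B3LYP/def2-SVP//B3LYP-D3(BJ)/def2-SVP in the gas phase.

B: And to close?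

A: The list ends with a 37.5 kcal/mol reaction energy in electronic energy between the minima at the two ends of the path at ωB97M-V/def2-TZVP//B3LYP-D3(BJ)/def2-SVP in the gas phase.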